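As drawn, `[H]/N=C(\C[CH:6](C)[CH3:4])[CH:2]=[O:1]` carries an aldehyde group, C2 with its oxygen O1, on the carbon of an imine. The same imine carbon bears a methylene group that leads to C6. C6 is a tertiary carbon: it holds the hydrogen H6, the methyl carbon C4 with its hydrogen H4, and a further methyl group. The imine nitrogen and its hydrogen appear unchanged on both sides of the reaction.

Which bonds must change to reach `[H]/N=C(\C[C:6](C)=[CH2:4])[CH2:2][OH:1]`? C6-H6 breaks and C2-H6 forms. C4-H4 breaks and O1-H4 forms. C6-C4 rises to a double bond, and C2-O1 drops to a single bond. The side chain gives up two hydrogens and the aldehyde becomes a primary alcohol. At the transition state the reacting atoms form a ring of six atoms.

What would one expect from these structures alone? The forecaster reasoned that H6 would travel like a hydride and that its bond to the tertiary carbon should loosen the more easily of the two. It thought that H4 would move like a proton and could go over only once negative charge had gathered on O1. The forecaster argued that the two transfers could not reach their best geometries at one moment, so it expected a path in two stages through a single transition state. For the methyl hydrogen it expected the bond to carbon to give way before oxygen binds it, since the hydrogen should be pulled off carbon beforehand. The forecaster judged that breaking two unactivated bonds to hydrogen would be costly, and it expected the transition state to be central.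

Two conventions are needed for following the path. On energies, barriers are counted from the minimum at the reactant end of the path; unless something else is named they are given in electronic energy, in the gas phase, at B3LYP-D3(BJ)/def2-SVP. On bonds, by bond order is meant the Wiberg bond order in the IAO basis.

Where do the two hydrogens stand in the opening part of the stretch? The distances from H6 to C2 and from H4 to O1 are the ones to look at, beside the two bonds to carbon. In the calculation, 25% into the stretch of the path in which the bonds change, the electronic energy at B3LYP-D3(BJ)/def2-SVP in the gas phase stands at 37.3 kcal/mol above the minimum at the reactant end of the path; C2-H6 is 1.70 Å long (bond order 0.10), O1-H4 is 1.73 Å long (0.06), C6-H6 is 1.12 Å long (0.82), C4-H4 is 1.09 Å long (0.88).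

Where does the top of the path lie? The transition state comes at 60% of the stretch of the path in which the bonds change. The same four bonds are worth reading again there, H6 between its two carbons and H4 between C4 and O1: 60% into the stretch of the path in which the bonds change, the electronic energy at B3LYP-D3(BJ)/def2-SVP in the gas phase stands at 63.1 kcal/mol above the minimum at the reactant end of the path; C2-H6 is 1.25 Å long (bond order 0.61), O1-H4 is 1.34 Å long (0.35), C6-H6 is 1.56 Å long (0.30), C4-H4 is 1.28 Å long (0.55).

How do the two transfers compare at that point? C2-H6 is further along than O1-H4 at the transition state, and C6-H6 is further along than C4-H4 at the transition state. For the hydrogen H4 by itself, at the transition state, C4-H4 and O1-H4 are about equally far along.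

How does the position of the saddle point count overall? The blind forecast that the transition state would be central holds: judged by how far the bond changes have come, the transition state is central.

Turning to the sequence at the methyl hydrogen: the forecast that C4-H4 would change before O1-H4 along the path stays open: the calculation does not settle it.

As for the course of the path as a whole, the forecast that the path would run in two stages does not hold: the path runs in one stage.

How high is the climb? The path's own level yields a 63.1 kcal/mol barrier in electronic energy above the minimum at the reactant end of the path at B3LYP-D3(BJ)/def2-SVP in the gas phase. A single-point energy on the same geometries puts it at a 67.1 kcal/mol barrier in electronic energy above the minimum at the reactant end of the path at ωB97M-V/def2-TZVP//B3LYP-D3(BJ)/def2-SVP in the gas phase. Concerning the height, the blind forecast of 58.0 kcal/mol for the barrier in electronic energy above the minimum at the reactant end of the path at B3LYP-D3(BJ)/def2-SVP in the gas phase came out 5.1 kcal/mol too low.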